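Question: how does the barrier of the cycloaddition `C1CC12[CH:8]=[CH:7][CH:1]=[CH:6]2.COC(=O)[CH:2]=[CH2:9]>>COC(=O)[C@@H:2]1[C@@H:6]2C3(CC3)[C@@H:8]([CH:7]=[CH:1]2)[CH2:9]1` move when the energies are taken again at other levels on the same optimised structures?

Two new bonds have to be made: C8-C9 forms and C6-C2 forms. They tie the ends of the diene `[CH:7]1=[CH:8]C2([CH:6]=[CH:1]1)CC2` to the two alkene carbons of `[CH2:9]=[CH:2]C(=O)OC`. In the diene, C8-C7 drops to a single bond and C1-C6 drops to a single bond, while C7-C1 rises to a double bond. In the acrylate, C9-C2 drops to a single bond. The ester group stays on C2, and the spiro cyclopropane stays on the carbon between C6 and C8, which becomes the bridge of the bicyclic product `COC(=O)[C@H:2]1[CH2:9][C@@H:8]2[CH:7]=[CH:1][C@H:6]1C21CC1`. At the saddle point the reacting atoms C8, C7, C1, C6, C2 and C9 form a ring of six atoms; the diene is s-cis and the approach is exo.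

The saddle point and the minima on both sides were optimised at B3LYP-D3(BJ)/def2-SVP in the gas phase; all other levels are single points on these structures. How high is the climb, how much energy comes back in the product, and which way does each other level move the barrier?

On the convention, what follows is electronic energy at B3LYP-D3(BJ)/def2-SVP in the gas phase wherever nothing else is named, with each barrier counted from the separated molecules. For the climb the calculation gives a barrier of 9.7 kcal/mol in electronic energy above the separated molecules at B3LYP-D3(BJ)/def2-SVP in the gas phase. For the whole step it gives a reaction energy of -24.8 kcal/mol in electronic energy between the separate, relaxed molecules of the two sides at B3LYP-D3(BJ)/def2-SVP in the gas phase.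

Keep the functional and change the basis set. The calculation then gives a barrier of 14.4 kcal/mol in electronic energy above the separated molecules at B3LYP-D3(BJ)/def2-TZVP//B3LYP-D3(BJ)/def2-SVP in the gas phase. Against the geometry's own level, going from B3LYP-D3(BJ)/def2-SVP to B3LYP-D3(BJ)/def2-TZVP//B3LYP-D3(BJ)/def2-SVP, in electronic energy in the gas phase, raises the barrier, counted from the separated molecules, by 4.7 kcal/mol. The product side comes out with a reaction energy of -17.0 kcal/mol in electronic energy between the separate, relaxed molecules of the two sides at B3LYP-D3(BJ)/def2-TZVP//B3LYP-D3(BJ)/def2-SVP in the gas phase.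

Now keep the basis set of the geometry and change the functional. One choice yields a barrier of 12.5 kcal/mol in electronic energy above the separated molecules at M06-2X/def2-SVP//B3LYP-D3(BJ)/def2-SVP in the gas phase. As the calculation has it, going from B3LYP-D3(BJ)/def2-SVP to M06-2X/def2-SVP//B3LYP-D3(BJ)/def2-SVP, in electronic energy in the gas phase, raises the barrier, counted from the separated molecules, by 2.8 kcal/mol. Beside it stands a reaction energy of -29.4 kcal/mol in electronic energy between the separate, relaxed molecules of the two sides at M06-2X/def2-SVP//B3LYP-D3(BJ)/def2-SVP in the gas phase.

The other functional yields a barrier of 7.0 kcal/mol in electronic energy above the separated molecules at PBE0-D3(BJ)/def2-SVP//B3LYP-D3(BJ)/def2-SVP in the gas phase. With it comes a reaction energy of -35.2 kcal/mol in electronic energy between the separate, relaxed molecules of the two sides at PBE0-D3(BJ)/def2-SVP//B3LYP-D3(BJ)/def2-SVP in the gas phase. By the calculation, going from B3LYP-D3(BJ)/def2-SVP to PBE0-D3(BJ)/def2-SVP//B3LYP-D3(BJ)/def2-SVP, in electronic energy in the gas phase, lowers the barrier, counted from the separated molecules, by 2.7 kcal/mol. Outside that comparison, ωB97M-V/def2-TZVP, which benchmarks usually find more accurate, gives this step a barrier of 15.9 kcal/mol and a reaction energy of -27.3 kcal/mol on the same geometries.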